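`COc1cccc(/[C:5](C)=[S+:9]/[O-:1])c1.FC(F)(F)[C:8]#[CH:6]`

On C5 of `COc1cccc(/[C:5](C)=[S+:9]/[O-:1])c1` sit two groups: a methyl group and an aromatic ring, which carries a methoxy group meta to C5. C5 is doubly bonded to S9, and S9 in turn bears O1. As drawn, S9 has a formal positive charge and O1 a formal negative one. The aromatic ring stands trans to O1 across the C5-S9 double bond, and the methyl group stands cis to O1. S9 and O1 carry no further substituents.

The partner, `[CH:6]#[C:8]C(F)(F)F`, is a terminal alkyne whose two triply bonded carbons differ. C8 bears a trifluoromethyl group, and C6 bears a hydrogen atom.

The two molecules join at both ends of each reacting unit. The new bond C5-C8 forms between the carbon bearing the methyl group and aromatic ring and the alkyne carbon bearing the trifluoromethyl group. In the same step, the new bond O1-C6 forms between the negatively charged oxygen and the alkyne carbon bearing hydrogen. C5-S9 drops to a single bond, and C8-C6 drops to a double bond.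

The product is `COc1cccc([C@@:5]2(C)[S:9][O:1][CH:6]=[C:8]2C(F)(F)F)c1`, in which C5, S9, O1, C6 and C8 make up a ring of five atoms, with sulfur and oxygen as neighbours. Neither S9 nor O1 has a formal charge in this structure. C5 now has four different neighbours: the methyl group, the aromatic ring, S9 and C8. It is a stereocentre, drawn here in one configuration. The trifluoromethyl group stays on C8, the ring atom next to C5, and C6 keeps its hydrogen atom and lies next to O1. The methoxy group remains meta on the aromatic ring.

33 reactions that we have computed ourselves make up a card of this reaction's class: each, as drawn, a 1,3-dipolar cycloaddition of a sulfine (a thiocarbonyl oxide) to an alkyne, each with a path that joins its two ends; all of them are computed here along the path that bonds the substituted carbon of the alkyne to the carbon end of the dipole, and vary in the group trans to the oxygen on the thiocarbonyl S-oxide's methyl-bearing carbon and in the group on the triple bond. At ωB97M-V/def2-TZVP//B3LYP-D3(BJ)/def2-SVP in the gas phase, all energies are electronic; a barrier counts from the separated molecules. On the card the middle eight tenths of the barriers run from 17.0 kcal/mol to 23.7 kcal/mol, around a median of 19.5 kcal/mol. As an estimate for a member left out, the median of the others has a mean absolute error of 1.9 kcal/mol; for 64% of the members it lies within two kcal/mol. This reaction's own estimate, made without it, is 19.5 kcal/mol. Its calculated barrier is 16.7 kcal/mol. This barrier lies under the lower end of the span in which eight of ten of the card's barriers lie. The estimate is 2.8 kcal/mol too high; this miss is larger than the card's mean error, 1.9 kcal/mol. At the saddle point, for C5-C8 the card's middle eight tenths run from 2.32 Å to 2.54 Å, the card's estimate is 2.41 Å, the calculated length 2.42 Å; for O1-C6 the card's middle eight tenths run from 1.90 Å to 2.04 Å, the card's estimate is 1.98 Å, the calculated length 1.97 Å. As judged by how far its bonds have changed, the saddle point is early.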